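`O=C[C:9]1([N+:3](=[O:4])[O-:8])CCCCC[CH2:2]1`

On C9 of the reactant sit two groups, a nitro group joined through the C9-N3 bond and a formyl group, and next to C9 lies the ring methylene carbon C2, which carries H2 as one of its two hydrogens. The step as drawn is `O=C[C:9]1([N+:3](=[O:4])[O-:8])CCCCC[CH2:2]1>>O=C[C:9]1=[CH:2]CCCCC1.[N:3](=[O:4])[OH:8]`. The step drawn here, read from left to right, is a five-centre loss of nitrous acid from a nitroalkane. The reactant `O=C[C:9]1([N+:3](=[O:4])[O-:8])CCCCC[CH2:2]1` is a saturated seven-membered carbocycle with both groups on a single ring carbon. Its nitro group is drawn with a formal positive charge on N3 and a formal negative charge on O8, the oxygen that receives H2. Two molecules stand on the product side. The first, `O=C[C:9]1=[CH:2]CCCCC1`, is a cycloheptene bearing the formyl group. The second, `[O:4]=[N:3][OH:8]`, is nitrous acid, with the former H2 bonded to O8. One bond forms and two break: H2-O8 is new on the product side, while H2-C2 and C9-N3 are gone. C2-C9 rises to a double bond, and C2 is left with one hydrogen. The formyl group stands on the C9 end of that double bond, which places the carbon-carbon double bond directly next to the carbon-oxygen double bond. Neither product molecule bears a formal charge. Both reaction energies are taken between the separate, relaxed molecules of the two sides, the reactant side's energy being taken off the product side's; a single level serves throughout, B3LYP-D3(BJ)/def2-SVP in the gas phase, for geometries and harmonic frequencies too; in this class one molecule becomes two. This step's reaction energy: 16.2 kcal/mol in electronic energy, 12.6 kcal/mol with zero-point energy; the correction is -3.6 kcal/mol. Every vibration keeps some energy even at absolute zero, its zero-point energy, and the correction is the change of that energy; one molecule ends as two, so some vibrations have turned into free motion, and the product side holds less zero-point energy. Taking every class together, over 8,900 computed steps in which one molecule becomes two, none larger than 27 non-hydrogen atoms, the median correction is -3.7 kcal/mol, four in five from -5.0 kcal/mol to -2.4 kcal/mol; where no class is known, the rule by the count of molecules serves: take 3.7 kcal/mol off the electronic reaction energy and keep a margin of 1.3 kcal/mol. For the 94 steps counted in this class alone the correction has a median of -4.4 kcal/mol and spans -4.7 kcal/mol to -3.8 kcal/mol in four cases of five; the step told here stands over that range. For a further step of the class: take 4.4 kcal/mol off its electronic reaction energy to obtain the one with zero-point energy; margin 0.6 kcal/mol, that range's farthest reach from its median, which covers at least four in five of the counted steps; it is the correction's spread that the margin measures: how accurate the reaction energy is at this level is another matter. For this step the count of molecules alone leads to 12.5 kcal/mol, the calculation to 12.6 kcal/mol: a gap of 0.1 kcal/mol, inside the count's margin of 1.3 kcal/mol. The class's rule yields 16.2 kcal/mol less 4.4 kcal/mol, that is 11.8 kcal/mol, and leaves 0.8 kcal/mol to the computed 12.6 kcal/mol: outside the class's margin of 0.6 kcal/mol; of the two the rule by the count of molecules lands nearer.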